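Look at the board with me. `C[C:1](O)=[O:11].N[C:4](=O)[OH:9]>>C[C:1](O)([O:11][C:4](N)=O)[OH:9]` is the first reaction, and `C/[C:10](O)=[C:8](/N)C[CH:6]=[O:3]>>C[C@:10]1(O)[O:3][C@@H:6]2C[C:8]21N` is the second reaction. They share no molecule, and you will read each one off its drawing before any energy comes in.

Take the first reaction. What goes in? Two molecules. One is acetic acid, `C[C:1](O)=[O:11]`: a methyl group and a hydroxyl group sit on the carbon C1, and C1 carries the doubly bonded oxygen O11. The other is carbamic acid, `N[C:4](=O)[OH:9]`: the carbon C4 bears an amino group, a doubly bonded oxygen of its own, and the hydroxyl oxygen O9. Which bonds change? Follow O9. In the reactant it is attached to C4, in the product `C[C:1](O)([O:11][C:4](N)=O)[OH:9]` it is attached to C1, and it keeps its hydrogen on both sides of the arrow. That gives you C4-O9, which breaks, and C1-O9, which forms. Now follow O11. It reaches over to C4: O11-C4 forms, and C1-O11 drops to a single bond. Count with me: two bonds form, one breaks. How do these atoms stand at the transition state? C1, O11, C4 and O9 form a ring of four atoms. What is there at the end that was absent at the start? A carbon, C1, with four single bonds: to its methyl group, to two hydroxyl groups and to the bridging O11, which ties it to C4. C4 keeps its amino group and its doubly bonded oxygen. Two molecules have become one.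

How high is the barrier? You need the conventions, then the numbers. All barriers here stand at ωB97M-V/def2-TZVP on geometries from B3LYP-D3(BJ)/def2-SVP in the gas phase; the first reaction's barriers are counted from the separated molecules, the second's from the minimum at the reactant end of the path. The frequencies at B3LYP-D3(BJ)/def2-SVP give the zero-point and thermal terms; the temperature is 298.15 K. The barrier of the first reaction, kind by kind, in kcal/mol: 51.5 (electronic energy), 52.0 (with zero-point energy), 51.0 (enthalpy), 65.3 (free energy, harmonic, 1 atm), 63.5 (free energy, low modes after Grimme, 1 M).

Now the second reaction. What goes in? One molecule, `C/[C:10](O)=[C:8](/N)C[CH:6]=[O:3]`. Read it from the left. C10 bears a methyl group and a hydroxyl group and is doubly bonded to C8: that is an enol. C8 bears an amino group and a methylene group, and the methylene group leads to the aldehyde carbon C6 with its doubly bonded oxygen O3. You have a carbon-carbon double bond and a carbon-oxygen double bond in one chain, a methylene group apart. Which bonds change? The two double bonds add across each other. C8-C6 forms and C10-O3 forms. C10-C8 drops to a single bond, and C6-O3 drops to a single bond. Does anything break? Nothing on the drawing: two bonds form, and none is lost. At the transition state C10, C8, C6 and O3 form a ring of four atoms. What is new at the end? Look at the product, `C[C@:10]1(O)[O:3][C@@H:6]2C[C:8]21N`: it has two rings. A four-membered ring runs through C10, O3, C6 and C8; a three-membered ring holds C6, the methylene carbon and C8. The two rings share the new bond C8-C6. The methyl and hydroxyl groups stay on C10, the amino group stays on C8. How high does the calculation place this barrier, kind by kind? From electronic energy to free energy, the second reaction's barrier in kcal/mol reads 64.1, 63.2 (zero-point energy added), 62.3 (enthalpy), 64.8 (free energy, harmonic, 1 atm), 64.4 (free energy, low modes after Grimme, 1 M).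

Set the two side by side, and start with what goes in: the first reaction starts from two molecules, the second reaction from one; in neither is a hydrogen among the atoms whose bonds form or break. What else do the drawings tell you? In both, two bonds form, a carbon-oxygen double bond drops to a single bond, and the atoms that change partners stand in a ring of four at the transition state. In both, one molecule stands at the end. Where do they part? One breaks a bond, the other breaks none. One joins carbon to oxygen in both new bonds, the other makes a carbon-carbon bond too. One product is an open chain, the other is bicyclic. Keep in mind that the two differ in many ways.

Which step between two kinds of energy is the one to watch? In the computed numbers, the largest single step in size is the same in both reactions, the entropy term: +14.3 kcal/mol in the first, +2.5 kcal/mol in the second. Put that step of the two reactions next to each other: going from enthalpy to free energy (harmonic, 1 atm) moves the first reaction's barrier by +14.3 kcal/mol and the second reaction's by +2.5 kcal/mol: the first reaction's step is the higher by 11.8 kcal/mol. How do these steps stand among other computed reactions? +14.3 kcal/mol is the first reaction's step from enthalpy to free energy; the 1,311 computed reactions from two molecules have a median of +12.4 kcal/mol, with the first tenth at +10.4 kcal/mol and the last at +14.0 kcal/mol: it lies above the last. Among the 7,019 computed reactions from one molecule the step from enthalpy to free energy has a median of +0.4 kcal/mol and its first and last tenth at -0.7 kcal/mol and +1.7 kcal/mol: the second reaction's, +2.5 kcal/mol, lies above the last. One further convention stands between the fourth and the fifth entry of each list. Moving the standard state from 1 atm to 1 M lowers the free-energy barrier by 1.9 kcal/mol at 298.15 K (RT ln 24.46) where two molecules become one saddle point, as in the first reaction, and leaves it as it is where one species goes in, as in the second reaction. Where do the two barriers stand relative to each other? Across the kinds of energy, in electronic energy the second reaction's barrier is the higher by 12.6 kcal/mol, in free energy (low modes after Grimme, 1 M) by 0.9 kcal/mol: the gap has shrunk by 11.7 kcal/mol. Finally, as in 100 of 100 pairs of this kind, the reaction from two molecules has the higher step from enthalpy to free energy.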